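`CC(C)O[C:9](=[O:7])[CH:2]=[C:4]=[O:10].C[C:3](CC(F)F)=[O:5]>>CC(C)O[C:9]1=[CH:2][C:4](=[O:10])[O:5][C@:3](C)(CC(F)F)[O:7]1`

`FC(F)(F)[C:9]([CH:2]=[C:4]=[O:10])=[O:7].C[C:3](CC(F)F)=[O:5]>>C[C@:3]1(CC(F)F)[O:7][C:9](C(F)(F)F)=[CH:2][C:4](=[O:10])[O:5]1`

One class holds both reactions shown: taken from left to right as drawn, either one is a [4+2] cycloaddition of an alpha-oxoketene with a carbonyl compound to a 1,3-dioxin-4-one.

The single change between the two structures is the group on C9: an isopropoxy group, joined through its oxygen, in the isopropoxy member, and a trifluoromethyl group, joined through its carbon, in the trifluoromethyl member. Each left-hand side holds two separate molecules. One is the alpha-oxoketene, in which C9 carries O7 as a carbonyl oxygen and is bonded to C2, while C2 is doubly bonded to C4, the carbon that carries O10. The other is the same ketone in both members, whose carbonyl carbon C3 carries O5, a methyl group and a difluoroethyl group. Each right-hand side holds one molecule with a six-membered ring. Its ring atoms run C3, O7, C9, C2, C4, O5 and back to C3. Two bonds form, O7-C3 and C4-O5, and no pair of bonded atoms is parted. C3-O5 drops to a single bond, O7-C9 drops to a single bond, and C2-C4 drops to a single bond. C9-C2 rises to a double bond. On both sides the changed group stands on C9, an atom whose bonds change, and it is next to O7 and C2.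

Neither the kind of energy nor the medium changes: each number is an electronic reaction energy in the gas phase; lower means further towards the negative; at 1.0 kcal/mol or less apart, two reaction energies are too close to call; the structures of reactants and products were optimised once, at B3LYP-D3(BJ)/def2-SVP, and both levels use them; a reaction energy is, for both members, the difference between the separate, relaxed molecules of the two sides, left-hand side subtracted from right-hand side.

For the reaction energy at B3LYP-D3(BJ)/def2-SVP the calculation returns -19.6 kcal/mol for the isopropoxy member and -30.3 kcal/mol for the trifluoromethyl member; the difference comes to 10.7 kcal/mol, and the lower value belongs to the trifluoromethyl member.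

The reaction energies at B3LYP-D3(BJ)/def2-TZVP are -10.5 kcal/mol (the isopropoxy member) and -21.6 kcal/mol (the trifluoromethyl member); the trifluoromethyl member's reaction energy is the lower of the two, by 11.1 kcal/mol.

Subtracting the isopropoxy member's reaction energy from the trifluoromethyl member's gives the energy of a formal exchange: the trifluoromethyl member's reaction forwards, the isopropoxy member's backwards.

The shifts from B3LYP-D3(BJ)/def2-SVP to B3LYP-D3(BJ)/def2-TZVP are +9.1 kcal/mol (the isopropoxy member) and +8.7 kcal/mol (the trifluoromethyl member); that takes the difference from -10.7 kcal/mol to -11.1 kcal/mol: a change of 0.4 kcal/mol.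

Within the class (824 counted pairs from 468 reactions), by size, reaction energies shift by 7.5 kcal/mol in the median and differences change by 0.5 kcal/mol; eight in ten differences change by no more than 1.0 kcal/mol; a lower member can be named at B3LYP-D3(BJ)/def2-SVP in 551 pairs: at B3LYP-D3(BJ)/def2-TZVP the same member is lower in 502, the other in none, and the call is too close in 49; that count includes this pair.

Looking ahead to the next pair of this class, the difference at B3LYP-D3(BJ)/def2-SVP is kept as the estimate at B3LYP-D3(BJ)/def2-TZVP, with 1.0 kcal/mol either way covering eight cases out of ten; the lower member stays the lower in 502 of 551 pairs that can be ranked; for a single reaction energy the median shift is 7.5 kcal/mol, two times the difference's 0.5 kcal/mol or more; the accuracy of either level is not what these counts test.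

This pair's own difference changes by 0.4 kcal/mol between the two settings, within the rule's 1.0 kcal/mol; the trifluoromethyl member stays the lower member, at B3LYP-D3(BJ)/def2-SVP and at B3LYP-D3(BJ)/def2-TZVP.

How often such an estimate holds was counted on some computed cases of the class; for further cases it may hold less often.

B3LYP-D3(BJ)/def2-TZVP puts the reaction energies too high: on the same geometries ωB97M-V/def2-TZVP gives -16.8 kcal/mol for the isopropoxy member and -28.2 kcal/mol for the trifluoromethyl member.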